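I start with what is drawn. Here is the step: `COC(=O)OC[CH:6]=[O+:8][BH3-:9]>>COC(=O)OC[CH2:6][O:8][BH2:9]`. C6 carries one hydrogen, a double bond to O8 and a methylene that leads on to a methyl carbonate group. O8 bears a formal positive charge and is bound to B9. B9 bears a formal negative charge and carries three hydrogens, and H9 is one of them. On the right, the former H9 sits on C6. So H9-C6 forms and B9-H9 breaks. C6-O8 drops to a single bond. The formal charges are gone on the right. I commit to that reading.

As drawn, from left to right, this step is a hydride shift from boron to carbon in the Lewis adduct of a borane and a carbonyl compound.

What would the structures lead one to expect? The forecaster reasoned that the positive oxygen would leave C6 strongly electrophilic. It reasoned that the formal negative charge on boron would make the hydride very hydridic. The forecaster judged that the hydrogen and its target carbon would already sit close. It expected the main cost to lie in the small cyclic arrangement and in the change of C6 from planar to tetrahedral. The forecaster concluded that these points would keep the barrier down. For the energy of the whole step, it reasoned that a weak boron-hydrogen bond and the carbonyl pi bond would give way to a strong carbon-hydrogen bond and a strong boron-oxygen single bond. The forecaster also argued that the charge separation of the adduct would vanish, and that this should release further energy.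

Now I need an energy. What follows is electronic energy at ωB97M-V/def2-TZVP on geometries from B3LYP-D3(BJ)/def2-SVP in the gas phase wherever nothing else is named, with each barrier counted from the reactant at its lowest located minimum. I begin with the bare electronic energy. The saddle point stands at a 13.8 kcal/mol barrier in electronic energy above the reactant at its lowest located minimum at ωB97M-V/def2-TZVP//B3LYP-D3(BJ)/def2-SVP in the gas phase. The blind forecast of 9.0 kcal/mol for the barrier in electronic energy above the reactant at its lowest located minimum at ωB97M-V/def2-TZVP//B3LYP-D3(BJ)/def2-SVP in the gas phase came out 4.8 kcal/mol too low.

I go on through the kinds of energy, one at a time. Zero-point energy is the vibrational energy that a molecule keeps even in its lowest vibrational state. With that term included, I write down a 12.9 kcal/mol barrier in electronic energy with zero-point energy above the reactant at its lowest located minimum at ωB97M-V/def2-TZVP//B3LYP-D3(BJ)/def2-SVP in the gas phase.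

Enthalpy is my next stop. Here I have a 12.7 kcal/mol barrier in enthalpy above the reactant at its lowest located minimum at ωB97M-V/def2-TZVP//B3LYP-D3(BJ)/def2-SVP in the gas phase. Going from electronic energy to enthalpy at B3LYP-D3(BJ)/def2-SVP in the gas phase lowers the barrier, counted from the reactant at its lowest located minimum, by 1.1 kcal/mol.

Now free energy, with every mode treated as harmonic. I note a 13.0 kcal/mol barrier in free energy (harmonic, 1 atm) above the reactant at its lowest located minimum at ωB97M-V/def2-TZVP//B3LYP-D3(BJ)/def2-SVP in the gas phase. Going from electronic energy to free energy (harmonic, 1 atm) at B3LYP-D3(BJ)/def2-SVP in the gas phase moves the barrier, counted from the reactant at its lowest located minimum, by 0.8 kcal/mol, which counts as about the same.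

The low modes are the next thing to change. Their treatment after Grimme gives a 13.0 kcal/mol barrier in free energy (low modes after Grimme, 1 atm) above the reactant at its lowest located minimum at ωB97M-V/def2-TZVP//B3LYP-D3(BJ)/def2-SVP in the gas phase.

That leaves the standard state. I record a 13.0 kcal/mol barrier in free energy (harmonic, 1 M) above the reactant at its lowest located minimum at ωB97M-V/def2-TZVP//B3LYP-D3(BJ)/def2-SVP in the gas phase, and beside it a 13.0 kcal/mol barrier in free energy (low modes after Grimme, 1 M) above the reactant at its lowest located minimum at ωB97M-V/def2-TZVP//B3LYP-D3(BJ)/def2-SVP in the gas phase.

Where does the count start? The minimum at the reactant end of the path is a starting point of its own. Counted from there, the calculation has a 12.8 kcal/mol barrier in electronic energy above the minimum at the reactant end of the path at ωB97M-V/def2-TZVP//B3LYP-D3(BJ)/def2-SVP in the gas phase.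

Now to where the step leads. The path ends with a -40.9 kcal/mol reaction energy in electronic energy between the minima at the two ends of the path at ωB97M-V/def2-TZVP//B3LYP-D3(BJ)/def2-SVP in the gas phase. The step also shows a -40.7 kcal/mol reaction energy in electronic energy between the separate, relaxed molecules of the two sides at ωB97M-V/def2-TZVP//B3LYP-D3(BJ)/def2-SVP in the gas phase. I also note a -40.5 kcal/mol reaction energy in electronic energy between the minima at the two ends of the path at B3LYP-D3(BJ)/def2-SVP in the gas phase. The blind forecast of -35.0 kcal/mol for the reaction energy in electronic energy between the separate, relaxed molecules of the two sides at ωB97M-V/def2-TZVP//B3LYP-D3(BJ)/def2-SVP in the gas phase came out 5.7 kcal/mol too high.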